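Notes to self on a pair of four-centre fragmentations. Reading the drawn structures only: the reactant of the hydroxy member is `[H]/N=[C:9](\[NH:3]O)[N:8](N)[CH:7]=C`, that of the methyl member is `[H]/N=[C:9](\[NH:3]C)[N:8](N)[CH:7]=C`. In both, C9 carries an imino nitrogen, N3 and N8. N8 carries an amino group and the vinyl carbon C7. N3 carries one hydrogen plus the group that varies, a hydroxy group or a methyl group. The varied group sits directly on N3, an atom that gives up one bond and takes on another. With labels, the hydroxy case is `[H]/N=[C:9](\[NH:3]O)[N:8](N)[CH:7]=C>>N=[C:9]=[N:8]N.C=[CH:7][NH:3]O`. Between reactant and products, N3-C7 forms, N8-C7 breaks and N3-C9 breaks. The reacting atoms N3, C9, N8 and C7 make a ring of four atoms at the saddle point. The products are `N=C=NN` in both cases, beside `C=CNO` or `C=CNC`.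

What one might guess from the structures alone comes from a blind forecaster. The forecaster pictured N3 as a nitrogen nucleophile handed over to the vinyl carbon, and it reasoned that N3 would carry a share of negative charge at the saddle point. The forecaster argued that the inductive pull of a hydroxy group should stabilise that charge. It reasoned further that the hydroxy group would weaken lone-pair donation from N3 into the amidine of the reactant, so that stretching the bond to the amidine carbon should cost less. The forecaster thought the neighbouring oxygen lone pairs would make the nitrogen a more reactive nucleophile. To the forecaster, a methyl group would strengthen the donation and would give the transferring nitrogen no help.

Conventions before any energy: energies are given in electronic energy at B3LYP-D3/TZVP in the gas phase, unless something else is named, and a barrier is counted from the reactant as the data set optimised it on its own. The energies are the RGD1 data set's own, at B3LYP-D3/TZVP; the set assigned each saddle point to its reaction with a trained classifier and reports no path followed from any of them at a DFT level; bond orders and charges are ours, at B3LYP-D3(BJ)/def2-SVP on the data set's geometries.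

On the two barriers: the barrier in electronic energy at B3LYP-D3/TZVP in the gas phase (above the reactant as the data set optimised it on its own) of the hydroxy member and that of the methyl member lie 0.9 kcal/mol apart, which counts as about the same. On the ranking of the two members: the blind forecast that the hydroxy member would have the lower barrier does not hold: the barrier in electronic energy at B3LYP-D3/TZVP in the gas phase (above the reactant as the data set optimised it on its own) for the methyl member, 73.1 kcal/mol, and that for the hydroxy member, 72.2 kcal/mol, are about the same.

Now the saddle points themselves. For bond orders and charges, the charges are IAO charges and the bond orders are of Wiberg's kind, in the IAO basis, at B3LYP-D3(BJ)/def2-SVP on the data set's geometries. The varied group sits on N3. The bonds to ask about next are the two that N3 takes part in. For the hydroxy case, at the transition state of the hydroxy member, N3-C9 is less advanced than N3-C7. For the methyl case, at the transition state of the methyl member, N3-C7 is further along than N3-C9, and at the transition state of the methyl member, N8-C7 is further along than N3-C9. On position, the transition state is central in both members. Side by side, the two members are about the same in the share of its change in bond order that N3-C7 has made, the share of its change in bond order that N8-C7 has made, the share of its change in bond order that N3-C9 has made, the charge on C7, the charge on N8 and the charge on C9, all at the transition state. The charge on the atom bearing the varied group is a separate entry: the charge on N3 at the transition state of the hydroxy member, 0.01 e, is more positive than that at the transition state of the methyl member, -0.16 e. Finally the product side: the reaction energy in electronic energy at B3LYP-D3/TZVP in the gas phase (between the molecules of the two sides, each as the data set optimised it on its own) for the methyl member, 30.0 kcal/mol, is higher than that for the hydroxy member, 26.5 kcal/mol.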